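Which groups sit on or next to the reacting atoms of `O=[C:9]1[CH:7]=[C:8](C(F)(F)F)[C@@H:5]1OC(F)(F)F>>O=[C:9]=[CH:7]/[C:8](C(F)(F)F)=[CH:5]/OC(F)(F)F`? C5 carries a trifluoromethoxy group, joined through its oxygen, and one hydrogen. Its ring neighbour C8 carries a trifluoromethyl group and no hydrogen. C7 carries one hydrogen. C9 is a carbonyl carbon, doubly bound to its oxygen, and it stands between C5 and C7. The two fluorinated groups therefore stand on adjacent carbons, C5 and C8.

What is the reactant as a whole? The ring of `O=[C:9]1[CH:7]=[C:8](C(F)(F)F)[C@@H:5]1OC(F)(F)F` has four members, all of them carbon: C9, C7, C8 and C5. A double bond joins C7 and C8, and C5 is the one stereocentre drawn. The step drawn here, read from left to right, is an electrocyclic ring opening of a cyclobutenone to a vinylketene.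

Which bond breaks? One bond breaks: C9-C5, the ring bond between the carbonyl carbon and the carbon that bears the trifluoromethoxy group. No new pair of atoms becomes bonded. With C9-C5 gone, the ring is open.

What becomes of the other ring bonds? Three of them change their order. C9-C7 rises to a double bond. C8-C5 rises to a double bond. C7-C8 drops to a single bond. The double bond of the reactant has thus given way to two new double bonds, one on each side of C7-C8.

What does the product look like? In `O=[C:9]=[CH:7]/[C:8](=[CH:5]/OC(F)(F)F)C(F)(F)F` an open chain runs from the carbonyl oxygen through C9, C7 and C8 to C5. C9 is now doubly bound to both of its neighbours, the oxygen and C7. C7 still bears its hydrogen, and C8 still bears the trifluoromethyl group. C5 bears its hydrogen and the trifluoromethoxy group, and as a doubly bound carbon it is no longer a stereocentre.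

What stays as it was? Every group stands on the same carbon on both sides of the arrow. No atom enters or leaves, and none moves from one carbon to another. The bond from C9 to its oxygen, the bond from C8 to the trifluoromethyl group and the bond from C5 to the oxygen of the trifluoromethoxy group are drawn alike in both structures.

How far has C9-C5 come at the saddle point of this step, and where does that stand among steps of its class?

A bond's progress is the share made of its change in Wiberg bond order from end to end of the path; the energies, electronic, in the gas phase, at B3LYP-D3(BJ)/def2-SVP, count from the minimum at the reactant end of the path. The barrier comes to 21.9 kcal/mol, the reaction energy to -5.0 kcal/mol. The saddle point has C9-C5 at 2.08 Å (bond order 0.42). The 632 steps of its class, computed alike, have a median of 59% for how far the breaking bond has come at the saddle point, and eight of ten lie between 56% and 63%; here it is 55%: this step lies at the lower edge of that span, within a point of its end. Halved at the median of their reaction energies, -1.5 kcal/mol, these steps show a median of 58% at the saddle points of the half with the lower reaction energies and of 60% in the other half: in this class the bonds have come less far at the saddle points of the steps with the lower reaction energies; this step is of the half with the lower reaction energies. Three classes computed alike, in the order of their median reaction energies, each with that median and with the median of how far the bonds have come at its saddle points: 46 steps of the kind a 1,3-dipolar cycloaddition of a nitrile ylide to an alkyne: -91.5 kcal/mol, 16%; 97 steps of the kind a transfer of two hydrogens from an amine borane to a carbonyl group: -15.3 kcal/mol, 38%; this step's own class, 632 steps: -1.5 kcal/mol, 59%. Eight of ten or more of the steps of this step's class keep within 4 points of its median; allow for as much on a next step of the class; less far the lower that next step's reaction energy.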